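`C1CCC([CH2:4][N+:8]#[C-:1])C1`

Two bonds change in this rearrangement: C4-C1 forms and C4-N8 breaks. The labelled reaction is `C1CCC([CH2:4][N+:8]#[C-:1])C1>>C1CCC([CH2:4][C:1]#[N:8])C1`.

What do the drawn structures say? In the reactant `[C-:1]#[N+:8][CH2:4]C1CCCC1` a methylene carbon, C4, hangs on a cyclopentane ring and carries an isocyano group. C4 is bonded to the nitrogen N8, and N8 is triply bonded to the terminal carbon C1. N8 has a formal positive charge and C1 a formal negative one. In the product `[N:8]#[C:1][CH2:4]C1CCCC1` the same two-atom unit is attached the other way round. C4 is now bonded to C1, N8 is the terminal atom, and the formal charges are gone. The triple bond between C1 and N8 is drawn on both sides of the arrow, and the ring takes no part in the list of changing bonds.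

This leaves a few things open. How does the path run, in one piece or with a stop on the way? Where on it does the transition state lie? How far apart are C4 and its two partners at the points along the way, and how high is the energy there?

Two conventions are needed to follow the path. For the bonds, bond orders are Wiberg bond orders in the IAO basis and charges are IAO charges. For the energies, energies are given in electronic energy at B3LYP-D3(BJ)/def2-SVP in the gas phase, unless something else is named, and a barrier is counted from the minimum at the reactant end of the path.

The question of the overall course comes up at once, and in the calculation the path has a single stage.

Now the molecule can be followed from the isocyanide end. The thing to watch is C4 and its distances to N8 and to C1. The computed path shows that at 27% of the stretch of the path in which the bonds change the electronic energy at B3LYP-D3(BJ)/def2-SVP in the gas phase is 33.1 kcal/mol above the minimum at the reactant end of the path, with C4-C1 at 2.08 Å (bond order 0.19), C4-N8 at 1.62 Å (0.76).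

What to look at next is the top of the profile, again with the two distances from C4 and the two bond orders side by side. Where does that top lie? On the computed path the transition state comes at 56% of the stretch of the path in which the bonds change, and judged by how far the bond changes have come, the transition state is central.

How do the atoms stand at that place? According to the optimised path, at 56% of the stretch of the path in which the bonds change the electronic energy at B3LYP-D3(BJ)/def2-SVP in the gas phase is 43.6 kcal/mol above the minimum at the reactant end of the path, with C4-C1 at 1.84 Å (bond order 0.52), C4-N8 at 1.88 Å (0.44).

How do the two bond changes lie along the path? For the old bond, C4-N8 is half changed at 50% of the stretch of the path in which the bonds change; for the new bond, C4-C1 is half changed at 58% of that stretch.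

How high is the climb from the isocyanide to the saddle point? The geometry's own level yields a 43.6 kcal/mol barrier in electronic energy above the minimum at the reactant end of the path at B3LYP-D3(BJ)/def2-SVP in the gas phase. On the same geometries, the second level arrives at a 38.0 kcal/mol barrier in electronic energy above the minimum at the reactant end of the path at ωB97M-V/def2-TZVP//B3LYP-D3(BJ)/def2-SVP in the gas phase.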